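The bonds to account for in `C[N-:3][N+:6]#[C:8]C(F)(F)F.C1CC1[CH:1]=[CH2:9]>>C[N:3]1[N:6]=[C:8](C(F)(F)F)[C@@H:1](C2CC2)[CH2:9]1`: C8-C1 forms, N3-C9 forms, C1-C9 drops to a single bond, C8-N6 drops to a double bond. As drawn, from left to right, this step is a 1,3-dipolar cycloaddition of a nitrile imine to an alkene.

Take the nitrile imine `C[N-:3][N+:6]#[C:8]C(F)(F)F` end to end. A methyl group sits on N3, N3 is joined to N6, N6 is joined to C8 by a triple bond, and C8 carries a trifluoromethyl group. As drawn, N3 has the formal minus charge and N6 the formal plus charge, and the molecule is neutral overall. N6 has no substituent, and C8 has no hydrogen. The reacting ends of this unit are N3 and C8, with N6 in the middle.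

Now the alkene `C1CC1[CH:1]=[CH2:9]`. It is a terminal alkene. C1 is the substituted end, with one hydrogen and a cyclopropyl ring, and C9 is the methylene end, with two hydrogens. The double bond between them is the one multiple bond in this molecule.

Note the pairing as drawn: C8 bonds to C1, the carbon with the cyclopropyl ring, and N3 bonds to C9, the methylene end. At the saddle point the reacting atoms N3, N6, C8, C1 and C9 form a ring of five atoms.

The product is `C[N:3]1[N:6]=[C:8](C(F)(F)F)[C@@H:1](C2CC2)[CH2:9]1`. What is new in it is a five-membered ring, closed by the two new bonds, with one double bond, between N6 and C8. N3 now bears its methyl group plus C9, C8 bears the trifluoromethyl group plus C1, and C1 is a stereocentre, drawn as one configuration. The formal charges are gone, and the cyclopropyl ring stands unchanged.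

B3LYP-D3(BJ)/def2-SVP, gas phase, for energies, geometries and harmonic frequencies alike; in this class two molecules meet at the saddle point, and both barriers count from the separated molecules. The energy that vibrations keep at absolute zero, the zero-point energy, differs between starting point and saddle point: that difference is added. A correction of +0.8 kcal/mol leads from 2.6 kcal/mol in electronic energy to 3.4 kcal/mol with zero-point energy. 176 reactions counted for the class: a median correction of +1.4 kcal/mol, four in five between +0.8 kcal/mol and +1.6 kcal/mol. Among these reactions a correction of +1.4 kcal/mol brought the electronic barrier to the one with zero-point energy, within a margin of 0.6 kcal/mol, in at least four cases in five. Here: 4.0 kcal/mol by the sum, 3.4 kcal/mol by the calculation: 0.6 kcal/mol apart, inside the margin.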